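`COC(C[CH2:4][C:5](=O)[CH:3]=[N+:7]=[N-:9])OC`

The carbonyl carbon C5 has two carbon neighbours: the methylene C4 on one side and, on the other, C3, which carries one hydrogen and the diazo group, with a formal plus charge on N7 and a formal minus charge on N9. The step as drawn is `COC(C[CH2:4][C:5](=O)[CH:3]=[N+:7]=[N-:9])OC>>COC(C[CH2:4][CH:3]=[C:5]=O)OC.[N:7]#[N:9]`. As drawn, from left to right, this step is a Wolff rearrangement.

The reactant is a diazo ketone whose chain ends in a dimethyl acetal: an unlabelled methylene links C4 to a carbon bearing two methoxy groups and one hydrogen. The product side holds two molecules. One is a ketene, in which C5 carries the oxygen by a double bond and is joined to C3 by another double bond; C3 also carries one hydrogen and C4. The other is a nitrogen molecule, N7 and N9 joined by a triple bond. C4-C5 breaks and C3-N7 breaks, and C4-C3 is the new bond. C4 passes from C5 to C3, taking its chain with it. C5-C3 rises to a double bond, and N7-N9 rises to a triple bond. Both formal charges are gone on the product side.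

Each reaction energy is taken between the separate, relaxed molecules of the two sides; one set of geometries, optimised at B3LYP-D3(BJ)/def2-SVP, serves both levels; electronic energies in the gas phase are used throughout. This step's reaction energy reads -22.2 kcal/mol at B3LYP/def2-SVP and -20.3 kcal/mol at B3LYP-D3(BJ)/def2-SVP; that is a shift of +1.9 kcal/mol. Over 110 counted steps of this class, the median shift is +3.0 kcal/mol, with eight of ten between +2.1 kcal/mol and +3.8 kcal/mol; among those counted, this step lies under that span. Given a further step of the class, the estimate of the reaction energy at B3LYP-D3(BJ)/def2-SVP is the value at B3LYP/def2-SVP plus 3.0 kcal/mol, with a margin of 0.9 kcal/mol, as far as that span reaches from the median; such a margin covers the move from one level to the other and says nothing of the error left at the second. On this step: -22.2 kcal/mol plus 3.0 kcal/mol gives -19.2 kcal/mol; the value computed at B3LYP-D3(BJ)/def2-SVP is -20.3 kcal/mol, 1.1 kcal/mol away, outside the margin. This step's reaction energy is better taken from ωB97M-V/def2-TZVP, which on the same geometries gives -31.3 kcal/mol.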